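The question is which bonds change in `Cl[Si:4]Cl.C[SiH:3](C)c1cc(F)cc(F)c1>>C[Si:3](C)(c1cc(F)cc(F)c1)[SiH:4](Cl)Cl`, what the transition state looks like, and how high the barrier is.

As drawn, Si4 has two bonds, both to chlorine atoms, and carries no hydrogen. Si3 has four bonds: to two methyl groups, to H3, and to an aryl ring with fluorine atoms in its two meta positions. H3 is the one hydrogen on either silicon. Partner A is `Cl[Si:4]Cl`, which bears Si4, and partner B is `C[SiH:3](C)c1cc(F)cc(F)c1`, which bears Si3 and H3. In the product, Si3 keeps its methyl groups and its ring, Si4 keeps both chlorine atoms, and the two silicon atoms are joined, with the former H3 now on Si4. Si4-Si3 forms, Si4-H3 forms and Si3-H3 breaks. The step drawn here, read from left to right, is an insertion of a silylene into the Si-H bond of a hydrosilane.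

What are the distances at the saddle point? The transition state, with a single imaginary frequency of 348i cm-1, shows 2.42 Å for Si4-Si3 and 1.65 Å for Si4-H3 and 1.80 Å for Si3-H3 at the transition state. For comparison, the path begins with Si3-H3 at 1.55 Å at the reactant end of the path and ends with Si4-H3 at 1.49 Å at the product end of the path and Si4-Si3 at 2.34 Å.

How far has each bond come, and where between reactant and product does this structure lie? The charges are IAO charges and the bond orders are of Wiberg's kind, in the IAO basis, at B3LYP-D3(BJ)/def2-SVP. The optimised structure has a bond order of 0.59 for Si4-Si3 at the transition state, a bond order of 0.63 for Si4-H3 and a bond order of 0.29 for Si3-H3. The three forming and breaking bonds have made 60% of their change in bond order on average, and this is a central transition state. For the two bonds to the migrating atom, Si4-H3 and Si3-H3 are about equally far along at the transition state. The path has a single stage.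

Which motion carries the system across the saddle point? Of the stretching of the three forming and breaking bonds in the imaginary mode, Si3-H3 makes up 81%.

Which pairing of filled and empty orbitals has the narrower gap? The gap from the HOMO of partner B to the LUMO of partner A at B3LYP-D3(BJ)/def2-SVP, 4.0 eV, is smaller than the gap from the HOMO of partner A to the LUMO of partner B at B3LYP-D3(BJ)/def2-SVP, 6.5 eV.

How high is the step, and where does it end? The setting, unless another is named: electronic energy, ωB97X-D/def2-TZVP//B3LYP-D3(BJ)/def2-SVP, the gas phase, with a barrier measured from the separated molecules. The calculation gives a barrier of 12.4 kcal/mol at ωB97X-D/def2-TZVP//B3LYP-D3(BJ)/def2-SVP in the gas phase, in electronic energy, above the separated molecules. The step ends with a reaction energy of -36.9 kcal/mol at ωB97X-D/def2-TZVP//B3LYP-D3(BJ)/def2-SVP in the gas phase, in electronic energy, between the separate, relaxed molecules of the two sides.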